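`F/[CH:5]=[CH:1]/[CH:7]=[CH:6]/COC/[CH:4]=[CH:3]/Cl`

A: The bonds to make are C5-C3 and C6-C4, in `F/[CH:5]=[CH:1]/[CH:7]=[CH:6]/COC/[CH:4]=[CH:3]/Cl>>F[C@@H:5]1[CH:1]=[CH:7][C@@H:6]2COC[C@@H:4]2[C@H:3]1Cl`. C5 carries the fluorine and C3 the chlorine. C6 and C4 are tied to each other through a chain of two methylene groups with the ether oxygen between them.

B: Does any bond break outright?

A: As drawn, none does. C3-C4 drops to a single bond, and so do C5-C1 and C7-C6, while C1-C7 rises to a double bond.

B: And what comes out?

A: The drawn product has a six-membered ring of carbon atoms fused to a five-membered ring that holds the oxygen. The step drawn here, read from left to right, is an intramolecular Diels-Alder reaction.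

B: Where do the geometries come from?

A: The saddle point and the minima on both sides were optimised at B3LYP-D3(BJ)/def2-SVP, and the saddle point has a cis ring fusion. Every other level is a single point on those geometries.

B: Then two things are open. What does going to each other level do to the barrier? And how high is the barrier at each one?

A: Here the level is B3LYP-D3(BJ)/def2-SVP in the gas phase, energies are told in electronic energy and a barrier is measured from the reactant at its lowest located minimum, save where something else is named. Begin with a change of basis set alone. Going from B3LYP-D3(BJ)/def2-SVP to B3LYP-D3(BJ)/6-31G(d)//B3LYP-D3(BJ)/def2-SVP, in electronic energy in the gas phase, moves the barrier, counted from the reactant at its lowest located minimum, by 0.8 kcal/mol: the two values count as about the same.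

B: Then another functional on the same basis set?

A: Going from B3LYP-D3(BJ)/def2-SVP to PBE0-D3(BJ)/def2-SVP//B3LYP-D3(BJ)/def2-SVP, in electronic energy in the gas phase, lowers the barrier, counted from the reactant at its lowest located minimum, by 1.9 kcal/mol.

B: And that functional on its second basis set?

A: Going from B3LYP-D3(BJ)/def2-SVP to PBE0-D3(BJ)/def2-TZVP//B3LYP-D3(BJ)/def2-SVP, in electronic energy in the gas phase, moves the barrier, counted from the reactant at its lowest located minimum, by 0.1 kcal/mol: the two values count as about the same.

B: Two levels remain. What do they do?

A: Take the first of them. Going from B3LYP-D3(BJ)/def2-SVP to M06-2X/6-311+G(d,p)//B3LYP-D3(BJ)/def2-SVP, in electronic energy in the gas phase, raises the barrier, counted from the reactant at its lowest located minimum, by 2.9 kcal/mol. Now the second. Going from B3LYP-D3(BJ)/def2-SVP to ωB97X-D/def2-TZVP//B3LYP-D3(BJ)/def2-SVP, in electronic energy in the gas phase, raises the barrier, counted from the reactant at its lowest located minimum, by 6.9 kcal/mol.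

B: Those are the shifts. Now the barriers themselves, in the same order, starting from the level of the geometries.

A: The calculation gives a barrier of 23.2 kcal/mol in electronic energy above the reactant at its lowest located minimum at B3LYP-D3(BJ)/def2-SVP in the gas phase. Next comes a barrier of 22.4 kcal/mol in electronic energy above the reactant at its lowest located minimum at B3LYP-D3(BJ)/6-31G(d)//B3LYP-D3(BJ)/def2-SVP in the gas phase. The step then shows a barrier of 21.3 kcal/mol in electronic energy above the reactant at its lowest located minimum at PBE0-D3(BJ)/def2-SVP//B3LYP-D3(BJ)/def2-SVP in the gas phase. With the basis set changed, the step has a barrier of 23.3 kcal/mol in electronic energy above the reactant at its lowest located minimum at PBE0-D3(BJ)/def2-TZVP//B3LYP-D3(BJ)/def2-SVP in the gas phase. The fourth entry in this run is a barrier of 26.1 kcal/mol in electronic energy above the reactant at its lowest located minimum at M06-2X/6-311+G(d,p)//B3LYP-D3(BJ)/def2-SVP in the gas phase. The run closes with a barrier of 30.1 kcal/mol in electronic energy above the reactant at its lowest located minimum at ωB97X-D/def2-TZVP//B3LYP-D3(BJ)/def2-SVP in the gas phase.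

B: Now the reaction energies. What separates the open chain from the fused rings at each level?

A: The ring closure has a -37.8 kcal/mol reaction energy in electronic energy between the reactant and the product, each at its lowest located minimum at B3LYP-D3(BJ)/def2-SVP in the gas phase. Beside it stands a -38.8 kcal/mol reaction energy in electronic energy between the reactant and the product, each at its lowest located minimum at B3LYP-D3(BJ)/6-31G(d)//B3LYP-D3(BJ)/def2-SVP in the gas phase. The same closure shows a -47.2 kcal/mol reaction energy in electronic energy between the reactant and the product, each at its lowest located minimum at PBE0-D3(BJ)/def2-SVP//B3LYP-D3(BJ)/def2-SVP in the gas phase. Then comes a -43.1 kcal/mol reaction energy in electronic energy between the reactant and the product, each at its lowest located minimum at PBE0-D3(BJ)/def2-TZVP//B3LYP-D3(BJ)/def2-SVP in the gas phase. After that stands a -41.7 kcal/mol reaction energy in electronic energy between the reactant and the product, each at its lowest located minimum at M06-2X/6-311+G(d,p)//B3LYP-D3(BJ)/def2-SVP in the gas phase. The closure ends the run with a -39.9 kcal/mol reaction energy in electronic energy between the reactant and the product, each at its lowest located minimum at ωB97X-D/def2-TZVP//B3LYP-D3(BJ)/def2-SVP in the gas phase.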